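In the step `C/[CH:1]=[C:5](\C)[C:4](=O)[N:7]=O>>C[CH:1]([N:7]=O)[C:5](C)=[C:4]=O`, C1-N7 has to be made and C4-N7 has to be broken: how far is the barrier of this step corrected, and what margin goes with a further step of its class? In this step a carbon-nitrogen bond forms, a carbon-nitrogen bond breaks, a carbon-carbon single bond becomes a double bond and a carbon-carbon double bond becomes a single bond; the steps of its class, steps that start from one molecule, taken from two public data sets and computed anew, all share this pattern of bonds between the same elements. Of a structure only the changing bonds, and which of them have an atom in common, decide on membership; 9 non-hydrogen atoms is the largest member's size. The reactant is a neutral, open-chain acyl nitroso compound. C1 carries one hydrogen and a methyl group and is joined by a double bond to C5. C5 carries a second methyl group and is joined by a single bond to the carbonyl carbon C4. C4 bears the carbonyl oxygen and a single bond to N7, and N7 bears its oxygen through a double bond. The nitroso group is thus attached to the carbonyl carbon in the reactant. C5-C1 drops to a single bond and C4-C5 rises to a double bond. At the saddle point the reacting atoms C1, C5, C4 and N7 form a ring of four atoms. The product is a ketene with a nitroso group on its side chain: C4 now bears only the oxygen and the double bond to C5, and C1 is a saturated carbon that bears N7. Measured from the minimum at the reactant end of the path, the two barriers share one level, B3LYP-D3(BJ)/def2-SVP in the gas phase, which also gave geometries and harmonic frequencies; in this class one molecule passes through the saddle point. At absolute zero the vibrations still hold energy, the zero-point energy; its change up to the saddle point corrects the electronic barrier. This step's barrier goes from 33.8 kcal/mol in electronic energy to 32.3 kcal/mol with zero-point energy: by -1.5 kcal/mol. 165 steps counted for the class: a median correction of -1.8 kcal/mol, four in five between -2.9 kcal/mol and -1.1 kcal/mol; this step's correction lies inside that range. To estimate a further step of this class, take 1.8 kcal/mol off its electronic barrier and expect to be within 1.1 kcal/mol, as for at least four in five counted steps. On this step the rule predicts 32.0 kcal/mol, the calculation finds 32.3 kcal/mol, 0.3 kcal/mol away, inside the margin. This step's electronic barrier is better taken from ωB97M-V/def2-TZVP, which on the same geometries gives 41.8 kcal/mol.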